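How high is the barrier of the step `O=C1CC[N+:5](=[CH2:9])[N-:2]1.C=CC[CH:6]=[CH2:4]>>C=CC[C@@H:6]1[N:2]2C(=O)CC[N:5]2[CH2:9][CH2:4]1`, and how far does that number differ from one level of theory to the next?

Two bonds form, C9-C4 and N2-C6. Nothing comes apart outright: C9-N5 drops to a single bond, and C4-C6 drops to a single bond. As drawn, from left to right, this step is a 1,3-dipolar cycloaddition of an azomethine imine to an alkene.

The structures show what has to meet. The left partner, `[CH2:9]=[N+:5]1CCC(=O)[N-:2]1`, is a five-membered ring that holds N2 and N5 side by side. A carbonyl group stands on N2, and two methylene groups lead from that carbonyl group back to N5. N5 bears the formal positive charge and the methylene end C9, while N2 bears the formal negative charge. The right partner, `C=CC[CH:6]=[CH2:4]`, has two terminal double bonds joined through one methylene group. C4-C6 is the one that reacts: C4 is its terminal carbon and C6 carries the allyl group, whose own double bond is drawn unchanged in the product. Once C9 is bonded to C4 and N2 to C6, a new five-membered ring runs through N2, N5, C9, C4 and C6, fused to the old ring.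

The saddle point between these two sides has the endo shape, with allyl as the reference group. It and the minima on both sides were optimised at B3LYP-D3(BJ)/def2-SVP in the gas phase, and each further level is a single point on those structures.

What, then, is the height of this saddle point, and what is the reaction energy, level by level? Energies are given in electronic energy at B3LYP-D3(BJ)/def2-SVP in the gas phase and a barrier is counted from the separated molecules, unless something else is named. The calculation gives the step a 4.1 kcal/mol barrier in electronic energy above the separated molecules at B3LYP-D3(BJ)/def2-SVP in the gas phase. For the step as a whole it gives a reaction energy of -45.3 kcal/mol in electronic energy between the separate, relaxed molecules of the two sides at B3LYP-D3(BJ)/def2-SVP in the gas phase.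

Which values belong to M06-2X/6-311+G(d,p)? Here the step has a 7.8 kcal/mol barrier in electronic energy above the separated molecules at M06-2X/6-311+G(d,p)//B3LYP-D3(BJ)/def2-SVP in the gas phase. Across the whole step the computed value is a reaction energy of -47.0 kcal/mol in electronic energy between the separate, relaxed molecules of the two sides at M06-2X/6-311+G(d,p)//B3LYP-D3(BJ)/def2-SVP in the gas phase. With B3LYP-D3(BJ)/def2-SVP as the reference, M06-2X/6-311+G(d,p)//B3LYP-D3(BJ)/def2-SVP gives a barrier, counted from the separated molecules, that is 3.7 kcal/mol higher, in electronic energy in the gas phase.

Two levels remain, and their names show one basis set for both. What does ωB97M-V/def2-TZVP assign to the step? The step comes out with a 9.5 kcal/mol barrier in electronic energy above the separated molecules at ωB97M-V/def2-TZVP//B3LYP-D3(BJ)/def2-SVP in the gas phase. The computed figure for the whole step is a reaction energy of -47.2 kcal/mol in electronic energy between the separate, relaxed molecules of the two sides at ωB97M-V/def2-TZVP//B3LYP-D3(BJ)/def2-SVP in the gas phase. With B3LYP-D3(BJ)/def2-SVP as the reference, ωB97M-V/def2-TZVP//B3LYP-D3(BJ)/def2-SVP gives a barrier, counted from the separated molecules, that is 5.4 kcal/mol higher, in electronic energy in the gas phase.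

What are the values of the last single point, ωB97X-D/def2-TZVP? This single point yields a 10.6 kcal/mol barrier in electronic energy above the separated molecules at ωB97X-D/def2-TZVP//B3LYP-D3(BJ)/def2-SVP in the gas phase. Between the two sides it yields a reaction energy of -46.0 kcal/mol in electronic energy between the separate, relaxed molecules of the two sides at ωB97X-D/def2-TZVP//B3LYP-D3(BJ)/def2-SVP in the gas phase. With B3LYP-D3(BJ)/def2-SVP as the reference, ωB97X-D/def2-TZVP//B3LYP-D3(BJ)/def2-SVP gives a barrier, counted from the separated molecules, that is 6.5 kcal/mol higher, in electronic energy in the gas phase.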